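A: Start with the drawing, `O=[S:9]1(=O)[CH2:5][CH:1]=[CH:7][C@@H:2]1c1ccccc1F`. The ring has five members: a sulfur carrying two oxygens, a methylene, two alkene carbons, and a carbon bearing an aryl group.

B: Which label goes where?

A: S9 is the sulfur. C5 is the methylene carbon on S9. C1 and C7 share the ring double bond. C2 stands between C7 and S9 and carries the aryl group, a phenyl ring with a fluorine ortho to its link to C2.

B: And what has to change?

A: C2-S9 breaks and C5-S9 breaks, and sulfur dioxide leaves. C5-C1 rises to a double bond, C7-C2 rises to a double bond, and C1-C7 drops to a single bond. All five ring bonds are involved. The aryl group and the oxygens carry no changing bond.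

B: Then where is the fork?

A: In the geometry of the product. One path is `O=[S:9]1(=O)[CH2:5][CH:1]=[CH:7][C@@H:2]1c1ccccc1F>>O=[S:9]=O.Fc1ccccc1/[CH:2]=[CH:7]/[CH:1]=[CH2:5]`, and the other is `O=[S:9]1(=O)[CH2:5][CH:1]=[CH:7][C@H:2]1c1ccccc1F>>O=[S:9]=O.Fc1ccccc1/[CH:2]=[CH:7]\[CH:1]=[CH2:5]`. Both list the same changing bonds. Their reactants are drawn as mirror images, but either enantiomer can take either path. Across C7-C2, the aryl group stands trans to C1 in the E-alkene, `[CH2:5]=[CH:1]/[CH:7]=[CH:2]/c1ccccc1F`, and cis to C1 in the Z-alkene, `C=C/C=C\c1ccccc1F`.

B: What would one expect from the structures alone?

A: The forecaster reasoned that the two paths would share one electronic event. It reasoned that the difference would come from the way the aryl group on C2 would swing as the ring opens. It thought that an outward swing would lead to the E-alkene and an inward swing to the Z-alkene. An outward swing should carry the aryl group into open space and keep it nearly coplanar with the forming diene. That overlap should stabilise the forming double bond along the path. An inward swing should bring the aryl group close to a hydrogen on C5 and to the departing sulfur dioxide. That should push the ring out of the plane of the diene, and the overlap should be lost. The ortho fluorine should make the inward swing slightly worse. The forecaster expected that the E-alkene path would have the lower barrier. The forecaster guessed a firm figure for the gap as well.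

B: Now the barriers.

A: Unless something else is named, an energy here is an electronic energy at ωB97M-V/def2-TZVP on geometries from B3LYP-D3(BJ)/def2-SVP in the gas phase, and a barrier is counted from the reactant at its lowest located minimum. The blind forecast that the E-alkene path would have the lower barrier holds: the barrier in electronic energy above the reactant at its lowest located minimum at ωB97M-V/def2-TZVP//B3LYP-D3(BJ)/def2-SVP in the gas phase on the E-alkene path, 29.0 kcal/mol, is lower than that on the Z-alkene path, 33.5 kcal/mol.

B: And the size of the gap?

A: The blind forecast of 4.0 kcal/mol for the gap by which the E-alkene path would lie below the other, both barriers taken in electronic energy above the reactant at its lowest located minimum at ωB97M-V/def2-TZVP//B3LYP-D3(BJ)/def2-SVP in the gas phase, came out 0.5 kcal/mol too small, which counts as a hit.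

B: How do the two paths stand side by side?

A: The E-alkene path is favoured over the Z-alkene path, of the paths computed, and the barrier in electronic energy above the reactant at its lowest located minimum at ωB97M-V/def2-TZVP//B3LYP-D3(BJ)/def2-SVP in the gas phase of the E-alkene path lies 4.5 kcal/mol below that of the Z-alkene path.

B: What do the energies from the geometry optimisations themselves give?

A: The barrier in electronic energy above the reactant at its lowest located minimum at B3LYP-D3(BJ)/def2-SVP in the gas phase on the E-alkene path, 15.5 kcal/mol, is lower than that on the Z-alkene path, 18.3 kcal/mol.

B: And the end of each path, with the separated products?

A: The reaction energy in electronic energy between the separate, relaxed molecules of the two sides at ωB97M-V/def2-TZVP//B3LYP-D3(BJ)/def2-SVP in the gas phase on the Z-alkene path, 15.4 kcal/mol, is higher than that on the E-alkene path, 13.5 kcal/mol.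

B: Last, the saddle points. How far have the ring bonds come there?

A: By bond order is meant the Wiberg bond order in the IAO basis, at B3LYP-D3(BJ)/def2-SVP. The transition state is central in both paths. The two paths are about the same in the mean share of their change in bond order that the two breaking bonds have made, the share of its change in bond order that C5-S9 has made, the share of its change in bond order that C2-S9 has made and the synchronicity, all at the transition state.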